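`CCO[C:5]1=[CH:2][C@H:8](OC)[C:7]1=O`

A: The bonds to settle are C7-C8, C7-C5, C2-C8 and C5-C2, and the step as drawn is `CCO[C:5]1=[CH:2][C@H:8](OC)[C:7]1=O>>CCO[C:5](/[CH:2]=[CH:8]/OC)=[C:7]=O`.

B: Which of those is broken outright, and which only change order?

A: C7-C8 breaks, and it is the one bond that does. No new bond forms between atoms that were apart. C7-C5 rises to a double bond, C2-C8 rises to a double bond, and C5-C2 drops to a single bond.

B: Walk me through the reactant. What does the ring contain?

A: It is a four-membered ring of C5, C2, C8 and C7. C7 is the carbonyl carbon. C5 carries the ethoxy group and is double-bonded to C2, which bears one hydrogen. C8 carries the methoxy group and one hydrogen, and it is the stereocentre of the molecule.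

B: So the bond that breaks joins the carbonyl carbon to the carbon with the methoxy group?

A: Yes. The ring opens there, and the substituents all stay on their carbons.

B: And the product?

A: An open chain, a ketene. C7 stands between its oxygen and C5, with a double bond to each. C5 still bears the ethoxy group and is joined to C2 by a single bond. C2 and C8 share a double bond, and as drawn the methoxy group on C8 is trans to C5. The stereocentre at C8 is gone.

B: Any formal charges on either side?

A: None. One neutral molecule goes to one neutral molecule with the same atoms.

B: What does it cost to open the ring?

A: Energies are electronic, at B3LYP-D3(BJ)/def2-SVP; the barrier is counted from the minimum at the reactant end of the path; each number in a solvent rests on single points at the gas-phase geometries and is set against the gas phase; 0.5 kcal/mol or less counts as about the same. The calculation finds a barrier of 24.8 kcal/mol in the gas phase.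

B: The conductor-like model raises the barrier by 0.1 kcal/mol in acetonitrile and raises it by 0.1 kcal/mol in toluene: both count as about the same as in the gas phase.

A: SMD raises the barrier by 0.5 kcal/mol in acetonitrile and raises it by 0.5 kcal/mol in toluene: both count as about the same as in the gas phase.

B: For each solvent the two continuum models, the conductor-like one and SMD, give barriers within 0.5 kcal/mol of each other.

A: By charge is meant the IAO charge. The labelled atoms are C5 with the ethoxy group, C2 with its hydrogen, C8 with the methoxy group and C7 of the carbonyl, and at them C7-C8 breaks, C7-C5 rises to a double bond, C2-C8 rises to a double bond and C5-C2 drops to a single bond.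

B: At the transition state the labelled atoms bear about as much charge, signs aside, as at the reactant end of the path. Of every 100 steps computed alike whose labelled atoms bear about as much charge, signs aside, at the transition state, acetonitrile in the conductor-like model lowers the barrier in 51, leaves it about the same in 33 and raises it in 16: this step is one of the 33 with about the same barrier; in SMD acetonitrile leaves this step's barrier about the same.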